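Notes for later. Reactant end of the path, everything as drawn: `N#CC[C:4](=[O:8])[CH2:9][SiH3:1]`. C4 is a carbonyl carbon, double-bonded to O8, with two carbon arms. One arm is a methylene that carries the cyano group. The other arm is C9, a methylene with Si1 on it, and Si1 carries three hydrogens. So the atoms to track make a chain of four, Si1 to C9 to C4 to O8, with Si1 and O8 at its two ends and no bond between them in this drawing.

The whole step as drawn: `N#CC[C:4](=[O:8])[CH2:9][SiH3:1]>>N#CC[C:4]([O:8][SiH3:1])=[CH2:9]`. As drawn, from left to right, this step is a 1,3-shift of a silyl group from carbon to oxygen.

Going through the two sides atom by atom: Si1-O8 forms and Si1-C9 breaks. C4-O8 drops to a single bond and C9-C4 rises to a double bond. On the right, C9 is a terminal methylene on C4, O8 stands between C4 and Si1, and the arm with the cyano group is drawn the same as on the left. The hydrogens on C9 and Si1 are drawn the same on both sides too.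

That is the bookkeeping from the drawing. What it leaves open is the energy of all this and where the top of the path lies. Ground rules from here on: unless something else is named, an energy here is an electronic energy at B3LYP-D3(BJ)/def2-SVP in the gas phase and a barrier is counted from the minimum at the reactant end of the path. Likewise, by bond order is meant the Wiberg bond order in the IAO basis, by charge the IAO charge.

Look at Si1 and the two atoms O8 and C9. At 25% of the stretch of the path in which the bonds change, the electronic energy at B3LYP-D3(BJ)/def2-SVP in the gas phase is 16.2 kcal/mol above the minimum at the reactant end of the path, with Si1-O8 at 2.28 Å (bond order 0.13), Si1-C9 at 1.98 Å (0.81).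

Now the top of the path. Where does the transition state lie? The transition state is reached at 60% of the stretch of the path in which the bonds change. How high does it stand? The climb comes out as a 33.2 kcal/mol barrier in electronic energy above the minimum at the reactant end of the path at B3LYP-D3(BJ)/def2-SVP in the gas phase. Beside it goes a 28.9 kcal/mol barrier in electronic energy above the minimum at the reactant end of the path at ωB97M-V/def2-TZVP//B3LYP-D3(BJ)/def2-SVP in the gas phase.

How far have the changes come at that saddle point? Judged by how far the bond changes have come at the transition state, 55% on average (under 40% early, over 60% late), the transition state is central; the per cent of the stretch says where it lies on the way, which is another measure. Along the path the bonds change in one stage.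

Where do Si1-O8 and Si1-C9 stand beyond the transition state? At 98% of the stretch of the path in which the bonds change, the electronic energy at B3LYP-D3(BJ)/def2-SVP in the gas phase is 10.7 kcal/mol above the minimum at the reactant end of the path, with Si1-O8 at 1.75 Å (bond order 0.72), Si1-C9 at 2.66 Å (0.04). The point at 98% of that stretch is not the path's end: its energy stands 17.4 kcal/mol above the minimum at the product end of the path. For the whole step, the calculation gives a reaction energy that comes to -6.7 kcal/mol in electronic energy between the minima at the two ends of the path at B3LYP-D3(BJ)/def2-SVP in the gas phase.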